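`CO[B:4](OC)[CH2:7][C:2](COC(C)=O)=[O:6]`

Bond to make, B4-O6; bond to break, B4-C7; the step as drawn: `CO[B:4](OC)[CH2:7][C:2](COC(C)=O)=[O:6]>>CO[B:4](OC)[O:6][C:2](COC(C)=O)=[CH2:7]`.

The step drawn here, read from left to right, is a 1,3-shift of boron from carbon to oxygen in an alpha-boryl ketone.

Start with the reactant, `CO[B:4]([CH2:7][C:2](=[O:6])COC(C)=O)OC`. It is one neutral open-chain molecule, and no atom in it carries a formal charge. B4 is bonded to three atoms: the oxygens of two methoxy groups and the methylene carbon C7. C7 carries two hydrogens and joins B4 to the ketone carbon C2. C2 is double-bonded to O6, and its third neighbour is a methylene carbon that carries an acetate ester through the ester's oxygen, so C2 bears an acetoxymethyl group. The four reacting atoms form a chain: B4 to C7, C7 to C2, C2 to O6. B4 and O6 stand at the two ends of that chain and share no bond in the reactant.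

Four bonds change, all within this chain. B4-C7 breaks and B4-O6 forms in the same step. C2-O6 drops to a single bond, and C7-C2 rises to a double bond. The two methoxy groups and the whole acetoxymethyl group stay as drawn, and the ester's own carbon-oxygen double bond is untouched. Nothing enters or leaves: reactant and product are isomers.

What is new in the product, `[CH2:7]=[C:2](COC(C)=O)[O:6][B:4](OC)OC`: B4 now bears three oxygens and no carbon, and C7 is a terminal methylene, double-bonded to C2. C2 now bears O6 by a single bond.

B3LYP-D3(BJ)/def2-SVP, gas phase, for energies, geometries and harmonic frequencies alike; in this class one molecule passes through the saddle point, and both barriers count from the reactant at its lowest located minimum.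

Vibrations keep half a quantum each even at absolute zero: the zero-point energy; its change on the way to the saddle point goes into the barrier.

This reaction's barrier: 33.0 kcal/mol in electronic energy, 30.8 kcal/mol with zero-point energy; the correction is -2.2 kcal/mol.

59 reactions of the class are counted: their median correction is -0.8 kcal/mol, and four of five run from -2.0 kcal/mol to -0.1 kcal/mol.

Among these reactions a correction of -0.8 kcal/mol brought the electronic barrier to the one with zero-point energy, within a margin of 1.2 kcal/mol, in at least four cases in five.

33.0 kcal/mol less 0.8 kcal/mol leaves 32.2 kcal/mol; computed: 30.8 kcal/mol; the gap, 1.4 kcal/mol, lies outside the margin.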